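Which groups sit on the reacting atoms? The reaction as drawn is `C[SiH:8](C)[O:4]/[CH:9]=[CH:5]\[C:1](c1ncco1)=[O:3]>>C[SiH:8](C)[O:3]/[C:1](c1ncco1)=[CH:5]\[CH:9]=[O:4]`. As drawn, from left to right, this step is a 1,5-shift of a silyl group between the two oxygens of a silyl enol ether of a 1,3-dicarbonyl compound.

What is bonded to the silicon? Si8 carries two methyl groups and one hydrogen, and its fourth bond goes to O4. The migrating group is therefore a dimethylsilyl group, and it keeps these three substituents on both sides of the reaction.

What carries O4? O4 sits on C9, a carbon with one hydrogen, and C9 is joined by a double bond to C5, which also has one hydrogen. As drawn, O4 and C1 stand on the same side of that double bond.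

What lies at the far end of the chain? C5 is joined by a single bond to C1, the carbonyl carbon, and O3 is its doubly bonded oxygen. The third substituent on C1 is an oxazole ring.

What is that ring? It has five members, among them one nitrogen and one oxygen, and it is attached through the carbon between these two. None of its bonds changes in this reaction.

Which bonds change? O3-Si8 forms and O4-Si8 breaks. C1-C5 rises to a double bond, and C9-O4 rises to a double bond. O3-C1 drops to a single bond, and C5-C9 drops to a single bond.

What is new in the product? C9 is now an aldehyde carbon, with O4 as its carbonyl oxygen. C1 now bears the silylated oxygen O3, the oxazole ring and a double bond to C5. As drawn, O3 and C9 stand on the same side of this new double bond.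

The geometries come from B3LYP-D3(BJ)/def2-SVP; the barriers, electronic energies in the gas phase, count from the reactant at its lowest located minimum. 9.5 kcal/mol at B3LYP/def2-SVP, 8.9 kcal/mol at B3LYP-D3(BJ)/def2-SVP: this step's barrier moves by -0.6 kcal/mol between the two. In its class, 96 steps computed alike, the same change comes to -0.3 kcal/mol in the median and to between -0.8 kcal/mol and +0.4 kcal/mol in eight of ten: this step lies inside that span. A small median move, -0.3 kcal/mol: what counts on a next step of this class computed alike is the allowance, 0.7 kcal/mol around the barrier at B3LYP/def2-SVP with the median added: it held in eight of ten or more of these steps. On this step itself 9.5 kcal/mol with the median added gives 9.2 kcal/mol, 0.3 kcal/mol from the 8.9 kcal/mol at B3LYP-D3(BJ)/def2-SVP: within that allowance; taken as it is, the barrier at B3LYP/def2-SVP misses that at B3LYP-D3(BJ)/def2-SVP by 0.6 kcal/mol; this step is one of the 96 steps counted.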